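In `CC(=O)/[CH:3]=[N+:1](/C)[O-:5].CC(=O)O[CH:9]=[CH2:7]>>CC(=O)O[C@@H:9]1[C@H:3](C(C)=O)[N:1](C)[O:5][CH2:7]1` the new bonds to be made are C3-C9 and O5-C7, and what has to give is the double bond in each molecule: C3-N1 drops to a single bond and C9-C7 drops to a single bond. As drawn, from left to right, this step is a 1,3-dipolar cycloaddition of a nitrone to an alkene. The nitrone is the molecule that carries the formal charges: N1 bears the positive one and O5, bonded to it, the negative one. N1 also bears a methyl group and is joined by its double bond to C3. C3 is a carbon with one hydrogen and an acetyl group, whose carbonyl carbon stands directly on C3 and whose carbonyl stays as drawn in the product. The alkene is vinyl acetate. Its C9 is the substituted end, with one hydrogen and the oxygen of an acetoxy group; C7 is the methylene end, with two hydrogens. As drawn, C3 meets C9, the carbon with the acetoxy group, and O5 meets C7, the methylene end. The three atoms C3, N1 and O5 of the nitrone and the two atoms C9 and C7 of the alkene are the reacting atoms; at the saddle point they form a ring of five atoms, and the shape of that transition state is exo, with the carbonyl of the acetyl group on C3 turned s-trans to the reacting C3-N1 double bond.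

The product has a new saturated five-membered ring, an isoxazolidine, with nitrogen and oxygen as neighbours. N1 is now a neutral amine nitrogen with its methyl group, O5 is a neutral ring oxygen bonded to the methylene carbon C7, C3 bears the acetyl group and C9 the acetoxy group, and C3 and C9 are both drawn as defined stereocentres.

Electronic energies in the gas phase, barriers from the separated molecules; both levels on geometries from B3LYP-D3(BJ)/def2-SVP. At B3LYP-D3(BJ)/def2-SVP this step's barrier is 8.4 kcal/mol, at B3LYP-D3(BJ)/def2-TZVP 14.5 kcal/mol: a move by +6.1 kcal/mol. That move has a median of +5.5 kcal/mol in its class (299 steps computed alike) and runs from +4.3 kcal/mol to +6.6 kcal/mol in eight of ten: this step lies inside that span. What to allow for on a next step of this class computed alike: 1.2 kcal/mol around the barrier at B3LYP-D3(BJ)/def2-SVP with the class's median added, as in eight of ten or more of these steps. For this step the sum is 13.9 kcal/mol and the barrier at B3LYP-D3(BJ)/def2-TZVP 14.5 kcal/mol: 0.6 kcal/mol apart, within the allowance; without the median added the miss is 6.1 kcal/mol; this step is one of the 299 steps counted.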